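In `C[O:9][C:6][CH2:5]c1c(F)c(F)c(F)c(F)c1F>>C[O:9]/[CH:6]=[CH:5]/c1c(F)c(F)c(F)c(F)c1F`, the bond H5-C6 has to form and the bond H5-C5 has to break. On the left, C6 has just two neighbours, O9 and C5, and carries no hydrogen. C5 holds H5, a second hydrogen and a six-membered ring with five fluorine atoms. On the right, C6 holds the former H5, C5 keeps its ring and one hydrogen, and C5-C6 rises to a double bond. The product is drawn with the methoxy group and the ring on opposite sides of that double bond. The step drawn here, read from left to right, is a 1,2-shift of hydrogen in a singlet carbene.

The saddle point and the minima on both sides were optimised at B3LYP-D3(BJ)/def2-SVP in the gas phase. Every other level below is a single point on those geometries. How high is the barrier to this step? How far does that number differ from one level to another, and how far does the reaction energy differ?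

Unless something else is named, barriers are counted from the reactant at its lowest located minimum and given in electronic energy, in the gas phase, at B3LYP-D3(BJ)/def2-SVP. In the calculation, H5 on its passage from C5 to C6 meets a 23.7 kcal/mol barrier at B3LYP-D3(BJ)/def2-SVP in the gas phase, in electronic energy, above the reactant at its lowest located minimum. Changing the basis set alone gives a 25.1 kcal/mol barrier at B3LYP-D3(BJ)/def2-TZVP//B3LYP-D3(BJ)/def2-SVP in the gas phase, in electronic energy, above the reactant at its lowest located minimum. The first of two levels that replace both functional and basis set yields a 24.9 kcal/mol barrier at M06-2X/6-311+G(d,p)//B3LYP-D3(BJ)/def2-SVP in the gas phase, in electronic energy, above the reactant at its lowest located minimum. The second of them yields a 25.0 kcal/mol barrier at ωB97M-V/def2-TZVP//B3LYP-D3(BJ)/def2-SVP in the gas phase, in electronic energy, above the reactant at its lowest located minimum. Replacing the functional alone, on the basis set of the geometry, gives a 23.8 kcal/mol barrier at ωB97X-D/def2-SVP//B3LYP-D3(BJ)/def2-SVP in the gas phase, in electronic energy, above the reactant at its lowest located minimum.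

Now the reaction energies, taken in the same sequence of levels. The level of the geometry assigns the step a -55.9 kcal/mol reaction energy at B3LYP-D3(BJ)/def2-SVP in the gas phase, in electronic energy, between the reactant and the product, each at its lowest located minimum. Changing the basis set alone gives a -53.8 kcal/mol reaction energy at B3LYP-D3(BJ)/def2-TZVP//B3LYP-D3(BJ)/def2-SVP in the gas phase, in electronic energy, between the reactant and the product, each at its lowest located minimum. The first of the two levels with a new functional and a new basis set yields a -52.8 kcal/mol reaction energy at M06-2X/6-311+G(d,p)//B3LYP-D3(BJ)/def2-SVP in the gas phase, in electronic energy, between the reactant and the product, each at its lowest located minimum. The second of them yields a -50.4 kcal/mol reaction energy at ωB97M-V/def2-TZVP//B3LYP-D3(BJ)/def2-SVP in the gas phase, in electronic energy, between the reactant and the product, each at its lowest located minimum. Replacing the functional alone gives a -54.4 kcal/mol reaction energy at ωB97X-D/def2-SVP//B3LYP-D3(BJ)/def2-SVP in the gas phase, in electronic energy, between the reactant and the product, each at its lowest located minimum.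

How large is each difference in the barrier? For the change of basis set, set against B3LYP-D3(BJ)/def2-SVP, B3LYP-D3(BJ)/def2-TZVP//B3LYP-D3(BJ)/def2-SVP raises the barrier, counted from the reactant at its lowest located minimum, by 1.4 kcal/mol; both barriers are in electronic energy in the gas phase. For the first level with a new functional and a new basis set, set against B3LYP-D3(BJ)/def2-SVP, M06-2X/6-311+G(d,p)//B3LYP-D3(BJ)/def2-SVP raises the barrier, counted from the reactant at its lowest located minimum, by 1.2 kcal/mol; both barriers are in electronic energy in the gas phase. For the second, set against B3LYP-D3(BJ)/def2-SVP, ωB97M-V/def2-TZVP//B3LYP-D3(BJ)/def2-SVP raises the barrier, counted from the reactant at its lowest located minimum, by 1.3 kcal/mol; both barriers are in electronic energy in the gas phase. For the change of functional alone, set against B3LYP-D3(BJ)/def2-SVP, ωB97X-D/def2-SVP//B3LYP-D3(BJ)/def2-SVP moves the barrier, counted from the reactant at its lowest located minimum, by 0.1 kcal/mol: the two values count as about the same; both barriers are in electronic energy in the gas phase.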